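`C[C:3]#[N+:5][N-:7][C:9](c1ccccc1F)=[CH2:2]`

For anyone who wants to make this ring, the place to start is the bond list: the one new bond is C3-C2, and no bond breaks as drawn. Drawn out, the step runs `C[C:3]#[N+:5][N-:7][C:9](c1ccccc1F)=[CH2:2]>>C[C:3]1=[N:5][N:7]=[C:9](c2ccccc2F)[CH2:2]1`.

Read the left side along the chain. C3 carries a methyl group and is triple-bonded to N5, which bears a formal plus charge. N5 is joined to N7, which bears a formal minus charge. N7 is joined to C9, and C9 carries the fluorophenyl group and a double bond to the methylene end, C2. The two ends of this chain, C3 and C2, are the atoms that meet.

On the right side the formal charges are gone. C3-C2 closes the ring, which takes in C3, N5, N7, C9 and C2. C3-N5 drops to a double bond, C9-C2 drops to a single bond, and N7-C9 rises to a double bond. N5 and N7 stay bonded to each other, the methyl group stays on C3, and the fluorophenyl group stays on C9. The product is a neutral five-membered ring with two neighbouring nitrogens. The step drawn here, read from left to right, is a 1,5-electrocyclisation of an N-vinyl nitrile imine.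

Now for the path itself. Unless something else is named, an energy here is an electronic energy at B3LYP-D3(BJ)/def2-SVP in the gas phase, and a barrier is counted from the minimum at the reactant end of the path. Bond orders are Wiberg bond orders in the IAO basis and charges are IAO charges. Along the path the bonds change in one stage.

The bond to watch is C3-C2. 1% into the stretch of the path in which the bonds change, the electronic energy at B3LYP-D3(BJ)/def2-SVP in the gas phase stands at 12.8 kcal/mol above the minimum at the reactant end of the path; C3-C2 is 2.69 Å long (bond order 0.13).

Where does the transition state lie? The transition state comes at 29% of the stretch of the path in which the bonds change. How far has the bond change come there? Judged by how far the bond change has come at the transition state, 26% (under 40% early, over 60% late), the transition state is early; the per cent of the stretch says where it lies on the way, which is another measure. How high is the barrier? The calculation gives a 17.5 kcal/mol barrier in electronic energy above the minimum at the reactant end of the path at B3LYP-D3(BJ)/def2-SVP in the gas phase. Beside it stands a 14.6 kcal/mol barrier in electronic energy above the minimum at the reactant end of the path at ωB97M-V/def2-TZVP//B3LYP-D3(BJ)/def2-SVP in the gas phase.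

Where does C3-C2 reach the midpoint of its change? C3-C2 reaches half of its change at 47% of the stretch of the path in which the bonds change.

Now C3-C2 once more. 52% into the stretch of the path in which the bonds change, the electronic energy at B3LYP-D3(BJ)/def2-SVP in the gas phase stands at 11.5 kcal/mol above the minimum at the reactant end of the path; C3-C2 is 2.16 Å long (bond order 0.60). At 52% of that stretch the path is not yet at its end: the energy there lies 52.2 kcal/mol above the minimum at the product end of the path. The computed figure for the step is a -40.7 kcal/mol reaction energy in electronic energy between the minima at the two ends of the path at B3LYP-D3(BJ)/def2-SVP in the gas phase. B3LYP-D3(BJ)/def2-SVP puts this step's reaction energy too high: on the same geometries ωB97M-V/def2-TZVP gives -50.3 kcal/mol.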